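Let us put both reactions on the board and read the drawings before anything else. One partner is the same in both: `Cl[C:7]1=[CH:2][CH:1]=[CH:9]C1`, a ring of five carbons with a chlorine on C7. C7 and C9 are the ends of its diene, and C2 and C1 lie between them. The other partner is `[CH2:4]=[CH:3]C=O` in the formyl member and `[CH2:4]=[CH:3]C(=O)C(F)(F)F` in the trifluoroacetyl member. In each, C4 is the methylene end of the double bond and C3 is the carbon that holds the carbonyl group. The one change sits on C3: a formyl group in one member, a trifluoroacetyl group in the other. In the product C7-C4 and C9-C3 are new bonds, and C2-C1 rises to a double bond in the same step, while C7-C2, C1-C9 and C3-C4 drop to single bonds. The varied group stands on C3, an atom that gains one of the two new bonds.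

From the structures one would expect the trifluoromethyl group to pull electron density out of the carbonyl and on out of the C3-C4 double bond. The forecaster reasoned that the empty orbital of this partner would lie lower in energy. It reasoned that C4 would become a stronger electrophile toward C7 and that C3 would become a better partner for C9. It argued that both forming bonds should benefit. It judged that any penalty from the added group should be small. The forecaster expected the trifluoroacetyl member to have the lower barrier, and it guessed the size of the gap as well.

The level is ωB97M-V/def2-TZVP//B3LYP-D3(BJ)/def2-SVP in the gas phase and the energies are given in electronic energy, unless something else is named; a barrier is counted from the separated molecules. On the direction of the effect, the blind forecast that the trifluoroacetyl member would have the lower barrier holds: the barrier in electronic energy above the separated molecules at ωB97M-V/def2-TZVP//B3LYP-D3(BJ)/def2-SVP in the gas phase for the formyl member, 13.1 kcal/mol, is higher than that for the trifluoroacetyl member, 8.8 kcal/mol. The blind forecast of 2.5 kcal/mol for the gap by which the trifluoroacetyl member would lie below the other, both barriers taken in electronic energy above the separated molecules at ωB97M-V/def2-TZVP//B3LYP-D3(BJ)/def2-SVP in the gas phase, came out 1.8 kcal/mol too small, which counts as a hit. In the calculation, the barrier in electronic energy above the separated molecules at ωB97M-V/def2-TZVP//B3LYP-D3(BJ)/def2-SVP in the gas phase of the trifluoroacetyl member lies 4.3 kcal/mol below that of the formyl member.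

Now we look at each saddle point in turn. In both members the reacting atoms form a ring of six atoms, endo and with the carbonyl group s-cis to the C3-C4 double bond. By bond order is meant the Wiberg bond order in the IAO basis, by charge the IAO charge, at B3LYP-D3(BJ)/def2-SVP. The varied group stands on C3, and we ask of each member how C9-C3 stands beside C7-C4. At the transition state of the formyl member, C9-C3 is less advanced than C7-C4. At the transition state of the trifluoroacetyl member, C7-C4 is further along than C9-C3. On the position along the path, the transition state is early in both members. Member against member, the two members are about the same in the share of its change in bond order that C7-C4 has made, the share of its change in bond order that C9-C3 has made, the charge on C7, the charge on C9, the charge on C4 and the charge on C3, all at the transition state. Where the step ends, the reaction energy in electronic energy between the separate, relaxed molecules of the two sides at ωB97M-V/def2-TZVP//B3LYP-D3(BJ)/def2-SVP in the gas phase for the trifluoroacetyl member, -32.5 kcal/mol, is lower than that for the formyl member, -30.2 kcal/mol. Finally, the barrier in electronic energy above the separated molecules at B3LYP-D3(BJ)/def2-SVP in the gas phase for the formyl member, 7.1 kcal/mol, is higher than that for the trifluoroacetyl member, 2.2 kcal/mol.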